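`N#CC[N:8]=[N+:6]=[N-:9].COB(OC)[CH:5]=[CH2:3]`

Five atoms carry the whole change in this case: N8, N6 and N9 of the azide `N#CCN=[N+]=[N-]` and C5 and C3 of the vinyl boronate `C=CB(OC)OC`, which at the saddle point form a ring of five reacting atoms. Written with labels, the step is `N#CC[N:8]=[N+:6]=[N-:9].COB(OC)[CH:5]=[CH2:3]>>COB(OC)[C@H:5]1[N:8](CC#N)[N:6]=[N:9][CH2:3]1`. In the azide, N8 bears the cyanomethyl group, N6 is the central nitrogen with the formal positive charge, and N9 is the terminal nitrogen with the formal negative charge. In the alkene, C5 bears the dimethoxyboryl group and C3 is the methylene end. Two new bonds form, N8-C5 and N9-C3. The double bond C5-C3 drops to a single bond, and N8-N6 drops to a single bond as well. The product `COB(OC)[C@@H]1CN=NN1CC#N` thus places the boron-bearing carbon next to the substituted nitrogen.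

The saddle point and the minima on both sides were optimised at B3LYP-D3(BJ)/def2-SVP in the gas phase; the other two levels considered are single points on those structures. Two questions remain open from the drawings. How high is the barrier at the level of the geometries? And how does that number differ at each of the other levels?

On convention, energies are given in electronic energy at B3LYP-D3(BJ)/def2-SVP in the gas phase, unless something else is named, and a barrier is counted from the separated molecules. For the cycloaddition the calculation finds a 7.9 kcal/mol barrier in electronic energy above the separated molecules at B3LYP-D3(BJ)/def2-SVP in the gas phase. The accompanying energy change is a reaction energy in electronic energy between the separate, relaxed molecules of the two sides at B3LYP-D3(BJ)/def2-SVP in the gas phase that comes to -30.8 kcal/mol.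

The next level considered yields a 14.3 kcal/mol barrier in electronic energy above the separated molecules at ωB97X-D/6-311+G(d,p)//B3LYP-D3(BJ)/def2-SVP in the gas phase. As for the difference, going from B3LYP-D3(BJ)/def2-SVP to ωB97X-D/6-311+G(d,p)//B3LYP-D3(BJ)/def2-SVP, in electronic energy in the gas phase, raises the barrier, counted from the separated molecules, by 6.4 kcal/mol. The two sides are then separated by a reaction energy in electronic energy between the separate, relaxed molecules of the two sides at ωB97X-D/6-311+G(d,p)//B3LYP-D3(BJ)/def2-SVP in the gas phase that comes to -34.5 kcal/mol.

The remaining level assigns to the same step a 15.6 kcal/mol barrier in electronic energy above the separated molecules at ωB97M-V/def2-TZVP//B3LYP-D3(BJ)/def2-SVP in the gas phase. Here going from B3LYP-D3(BJ)/def2-SVP to ωB97M-V/def2-TZVP//B3LYP-D3(BJ)/def2-SVP, in electronic energy in the gas phase, raises the barrier, counted from the separated molecules, by 7.7 kcal/mol. For the product side the computed result is a reaction energy in electronic energy between the separate, relaxed molecules of the two sides at ωB97M-V/def2-TZVP//B3LYP-D3(BJ)/def2-SVP in the gas phase that comes to -33.3 kcal/mol.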